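The reactant side is a chain with a methylene imine at one end and, across a carbon-carbon double bond, a carbon that bears both a dimethylamino group and a methyl group.

`C=N/[CH:6]=[C:8](\[N:1](C)C)[CH3:9]>>C=N/[CH:6]=[C:8](\[NH+:1](C)C)[CH2-:9]`

One hydrogen of the methyl group crosses to the amine nitrogen: N1-H9 forms and C9-H9 breaks. As drawn, the product side holds an ammonium nitrogen beside a carbanionic methylene group.

Atom by atom, the IAO charge, at B3LYP-D3(BJ)/def2-SVP, in e at the reactant end of the path, then at the transition state, then at the product end: C9 -0.39, -0.60, -0.47; H9 0.13, 0.25, 0.29; N1 -0.17, -0.12, -0.04; C8 0.08, 0.05, 0.06; C6 -0.14, -0.13, -0.23.

C9 is the methyl carbon of the reactant side and the methylene carbon with the formal negative charge on the product side; of the three places it is at the transition state that C9 is most negative: by 0.21 e against the reactant end of the path, by 0.13 e against the product end.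

H9 is the hydrogen that leaves the methyl group for the dimethylamino nitrogen, and on the way to the transition state H9 has become more positive by 0.12 e: the largest such shift among the named atoms.

The Wiberg bond orders (IAO basis, at B3LYP-D3(BJ)/def2-SVP) of the bonds that change, again at the reactant end of the path, the transition state and the product end: N1-H9 0.00, 0.54, 0.87; C9-H9 0.95, 0.32, 0.01; C9-C8 1.02, 1.20, 1.60; C8-C6 1.65, 1.65, 1.28.

A synchronicity of 1 would mean that the bonds that form or break (N1-H9 and C9-H9) have all gone through the same share of their change in bond order at the transition state; it is 0.97, and the bonds that only change their order are not counted in it.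

The transition state has a single imaginary frequency of 1386i cm-1; of the stretching of the two forming and breaking bonds in that mode C9-H9 makes up the largest share, 55%.

Added up over the changing bonds that end at one atom, the Wiberg orders at the reactant end of the path, at the transition state and at the product end come to: C9 (C9-H9 and C9-C8): 1.97, 1.52, 1.61, at the transition state neither lowest nor highest by as much as 0.10; H9 (N1-H9 and C9-H9): 0.95, 0.86, 0.88, the same within 0.10 at all three.

Where a labelled atom with two or more changing bonds is more negative at the transition state than at either end of the path, the sum of these bonds' orders is lowest at the transition state, by 0.10 or more against both ends, in 95 of every 100 such atoms in the steps computed for this set as this one was, neither lowest nor highest by that much in 5, and highest in 0; C9 belongs to the 5 in which it is neither.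

For the passage of H9 from the methyl carbon to the amine nitrogen the calculation gives a barrier of 70.0 kcal/mol in electronic energy above the minimum at the reactant end of the path at ωB97M-V/def2-TZVP//B3LYP-D3(BJ)/def2-SVP in the gas phase.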